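What sits at the reacting atoms? In `CCC(=O)[N-:7][N+:4](C)=[CH2:6]` a propanoyl group stands on N7, which carries the negative formal charge. N4 carries the positive formal charge and a methyl group, and a double bond joins it to the methylene carbon C6. In `C[CH:5]=[CH2:3]` a methyl group stands on C5, and C3 is the terminal methylene carbon of the double bond C5-C3. The product as drawn is `CCC(=O)[N:7]1[N:4](C)[CH2:6][C@H:5](C)[CH2:3]1`.

The step drawn here, read from left to right, is a 1,3-dipolar cycloaddition of an azomethine imine to an alkene.

Which bonds change? C6-C5 forms, joining the carbon on N4 to the carbon that bears the methyl group. N7-C3 forms, joining the acylated nitrogen to the terminal carbon of propene. C6-N4 drops to a single bond, and C5-C3 drops to a single bond.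

What does the product hold at these atoms? The new ring has five members, N7, N4, C6, C5 and C3, with the two nitrogens bonded to each other. Both nitrogens are formally uncharged there. C5 is a stereocentre, with hydrogen, the methyl group, C6 and C3 as its four substituents.

The structures are the gas-phase ones throughout, and a solvent model is laid on them in single-point calculations; barriers are heights above the separated molecules; the level is B3LYP-D3(BJ)/def2-SVP throughout, and the kind of energy is electronic.

For this step a barrier of 8.5 kcal/mol in the gas phase stands beside one of 10.2 kcal/mol in a conductor-like polarizable continuum model of acetonitrile: the change of medium shifts the barrier by +1.7 kcal/mol.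

Taking the 221 counted steps of the class together, a median shift of +3.0 kcal/mol is found, and a span of +1.4 kcal/mol to +5.1 kcal/mol for eight of ten; this step, itself counted, lies within that span.

As for a further step of this class, to get the barrier in the conductor-like model of acetonitrile, add 3.0 kcal/mol to the one in the gas phase, plus or minus 2.1 kcal/mol, the farthest that the span runs from its median; the margin speaks of the shift alone and leaves open whether the continuum model is right; with 2.1 kcal/mol of margin on 3.0 kcal/mol, eight cases of ten share the sign of the shift, while its size runs from +1.4 kcal/mol to +5.1 kcal/mol.

On the present step 8.5 kcal/mol plus 3.0 kcal/mol comes out at 11.5 kcal/mol; the calculation in the conductor-like model of acetonitrile gives 10.2 kcal/mol, and that leaves 1.3 kcal/mol, inside the margin; without the 3.0 kcal/mol of the rule the gap is 1.7 kcal/mol.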